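Question: which bonds change in the step `Fc1cccc(S[C:8]([O:3][CH2:9][CH:1]=[CH2:5])=[S:2])c1>>Fc1cccc(S[C:8](=[O:3])[S:2][CH2:5][CH:1]=[CH2:9])c1`, between which atoms, and what is its reaction energy?

The ring of atoms in which the bonds change has six members: S2, C8, O3, C9, C1 and C5. As drawn, from left to right, this step is a [3,3] rearrangement of an O-allylic thiono compound to the S-allylic thiolo compound, drawn as one step.

The reactant, `[CH2:5]=[CH:1][CH2:9][O:3][C:8](=[S:2])Sc1cccc(F)c1`, is an O-allyl S-aryl dithiocarbonate. In it, C8 is a thiocarbonyl carbon, double-bonded to S2 and single-bonded to O3, and O3 carries the allyl chain through C9. C1 is the inner carbon of that chain, and C5 is its terminal carbon, joined to C1 by a double bond. The product, `[CH2:9]=[CH:1][CH2:5][S:2][C:8](=[O:3])Sc1cccc(F)c1`, is an S-allyl S-aryl dithiocarbonate, with a carbonyl group at C8 and the allyl chain on S2.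

One bond is new on the product side: S2-C5 forms. One is gone: O3-C9 breaks. Within the ring, C8-O3 rises to a double bond and S2-C8 drops to a single bond, while C9-C1 rises to a double bond and C1-C5 drops to a single bond.

Outside the ring, C8 carries a second sulfur, and that sulfur bears a benzene ring with one fluorine meta to it. C9 and C5 each carry two hydrogens and C1 carries one, with no other substituent at any of the three.

Both reaction energies are taken between the reactant and the product, each at its lowest located minimum, the reactant side's energy being taken off the product side's; throughout this class one molecule becomes another; the geometries, the harmonic frequencies and the energies all come from one level, B3LYP-D3(BJ)/def2-SVP in the gas phase; each species counts as an ideal gas at 1 atm, 298.15 K. This step has an electronic reaction energy of -12.4 kcal/mol; in free energy it stands at -13.4 kcal/mol: a correction of -1.0 kcal/mol. -0.4 kcal/mol is the entropy term by itself: with the count of molecules unchanged, translation carries over and rotation nearly so; zero-point energy and thermal enthalpy make up the other -0.6 kcal/mol of the correction. Over all 14,077 computed steps in which one molecule becomes another, whatever their class, none larger than 26 non-hydrogen atoms, around a median of 0.0 kcal/mol, four in five of the corrections lie from -1.7 kcal/mol to +2.8 kcal/mol; so a step of no known class is estimated by its electronic reaction energy unchanged, with 2.8 kcal/mol as the margin. For the 344 steps counted in this class alone the correction has a median of -1.0 kcal/mol and spans -1.8 kcal/mol to -0.2 kcal/mol in four cases of five; this step lies inside that range. With the class known, take 1.0 kcal/mol off a further step's electronic reaction energy to get the one in free energy, with a margin of 0.8 kcal/mol (how far that range reaches from its median); what the margin covers is the correction's spread, not the error of a reaction energy. Worked on this step, the rule by the count of molecules keeps -12.4 kcal/mol; computed: -13.4 kcal/mol; 1.0 kcal/mol apart, inside the count's margin of 2.8 kcal/mol. With the class's median, -12.4 kcal/mol less 1.0 kcal/mol, the estimate for this step, -13.4 kcal/mol, meets the computed value to the tenth; on this step the class's rule is the closer of the two.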